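On seeing `CC(=O)c1ccc([C:8](=[CH2:7])[CH2:2][O:5][C:6](C)=[S:3])cc1>>CC(=O)c1ccc([C:8]([CH2:7][S:3][C:6](C)=[O:5])=[CH2:2])cc1`, the forecaster reasoned that the step would trade a carbon-sulfur double bond for a stronger carbon-oxygen double bond. Read as drawn, C2 is a methylene carbon bonded to O5 and to C8. C8 carries the para-acetylphenyl ring and a double bond to the terminal methylene carbon C7. O5 is bonded to C6, which also bears a methyl group and a double bond to S3. S3-C7 forms and O5-C2 breaks. S3-C6 drops to a single bond and C6-O5 rises to a double bond, while C8-C7 drops to a single bond and C2-C8 rises to a double bond.

The forecaster reasoned that the step would run clearly downhill even though a carbon-oxygen single bond would give way to a weaker carbon-sulfur single bond. The forecaster concluded that the transition state should be early and should resemble the reactant. It expected the breaking O5-C2 bond to stretch only moderately by that point. It pictured S3-C7 as still long there, since sulfur should be large and should keep a long bond to carbon even in the product. The barrier was a separate question. The forecaster argued that a soft and polarizable thione sulfur should reach C7 easily. The forecaster thought that the para-acetylphenyl group on C8 would stabilize the transition state slightly and would lower the barrier a little. In the forecaster's view these two arguments should keep the barrier down.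

The calculation can now be set against these expectations, one item after another. The step drawn here, read from left to right, is a concerted [3,3] rearrangement of an O-allylic thiono compound to the S-allylic thiolo compound. The saddle point has a single imaginary frequency of 450i cm-1, and the path has a single stage. At the transition state the reacting atoms form a ring of six atoms in a chair arrangement.

The breaking bond is the natural place to begin. The optimised structures have O5-C2 measuring 1.44 Å at the reactant end of the path and O5-C2 measuring 1.88 Å at the transition state. The forecast of 1.92 Å for O5-C2 was 0.04 Å too long, which counts as a hit.

The forming bond is the next distance to examine. Its two computed values are S3-C7 measuring 1.84 Å at the product end of the path and S3-C7 measuring 2.57 Å at the transition state. The forecast of 2.60 Å for S3-C7 was 0.03 Å too long, which counts as a hit.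

The motion that carries the molecule across the saddle point involves these same two bonds. O5-C2 makes up 81% of the stretching of the two forming and breaking bonds in the imaginary mode, and S3-C7 makes up 19% of the stretching of the two forming and breaking bonds in the imaginary mode.

The energies of the step come next. Unless something else is named, an energy here is an electronic energy at ωB97M-V/def2-TZVP on geometries from B3LYP-D3(BJ)/def2-SVP in the gas phase, and a barrier is counted from the reactant at its lowest located minimum. For the step as a whole the calculation has a reaction energy of -13.7 kcal/mol in electronic energy between the separate, relaxed molecules of the two sides at ωB97M-V/def2-TZVP//B3LYP-D3(BJ)/def2-SVP in the gas phase. Between the reactant and the saddle point lies a barrier in electronic energy above the reactant at its lowest located minimum at ωB97M-V/def2-TZVP//B3LYP-D3(BJ)/def2-SVP in the gas phase that comes to 33.6 kcal/mol. The blind forecast of 23.0 kcal/mol for the barrier in electronic energy above the reactant at its lowest located minimum at ωB97M-V/def2-TZVP//B3LYP-D3(BJ)/def2-SVP in the gas phase was 10.6 kcal/mol too low.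

What remains is the electronic character of the saddle point and its place on the path. Charges are IAO charges and bond orders are Wiberg bond orders in the IAO basis, at B3LYP-D3(BJ)/def2-SVP. The two bonds that form and break appear with an O5-C2 bond order of 0.44 at the transition state and an S3-C7 bond order of 0.31. Around C6, the same structure has a C6-O5 bond order of 1.41 and an S3-C6 bond order of 1.43. On the carbon side of the ring it has a C2-C8 bond order of 1.31 and a C8-C7 bond order of 1.52.

Charges on the ring atoms can be read in pairs, each atom at the two points of the path. For oxygen the pair is O5 with a charge of -0.30 e at the reactant end of the path and O5 with a charge of -0.40 e at the transition state. For sulfur the pair is S3 with a charge of -0.17 e at the reactant end of the path and S3 with a charge of -0.14 e at the transition state. The two carbon ends of the allyl unit give C2 with a charge of -0.06 e at the reactant end of the path and C2 with a charge of -0.09 e at the transition state, then C7 with a charge of -0.26 e at the reactant end of the path and C7 with a charge of -0.20 e at the transition state.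

Progress along each bond can be stated directly. O5-C2 has made 51% of its change in bond order, and S3-C7 has made 31% of its change in bond order. On average the two forming and breaking bonds stand at 41% of their change in bond order. On the position of the saddle point along the path: the blind forecast that the transition state would be early does not hold: this is a central transition state.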